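What can be trusted before any number is in hand? Only the drawing. The aldehyde `C[CH:9]=O` has a methyl group, a carbonyl oxygen and the hydrogen H9 on its carbon C9. The alkene `C/[C:8](N)=[C:4](/N)O` carries a methyl and an amino group on C8, and an amino and a hydroxyl group on C4. In the product `C[C:9](=O)[C:4](N)(O)[CH:8](C)N` the acetyl carbon C9 is bonded to C4, and the former H9 sits on C8. So C4-C9 forms, C8-H9 forms, C9-H9 breaks, and C4-C8 drops to a single bond. The reacting atoms C4, C9, H9 and C8 close a ring of four atoms at the transition state.

What would one make of this from the structures alone? The forecaster reasoned that the amino group on C8 pushes electron density onto C4, so that C4 should attack the carbonyl carbon C9. It reasoned that C8 would then become electron-poor and that H9 would become hydridic. The carbon-carbon bond was therefore expected to change before the hydrogen lands on C8. The forecaster thought that no charge-separated species would be a minimum in the gas phase, yet it pictured a path in two stages, bond formation between the carbons and then the hydrogen shift. The cost was expected to come from the four-centre hydrogen transfer, and the donor groups should moderate it. The transition state was expected to be central.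

Two conventions have to be fixed before any figure can be read. On energies, barriers are counted from the complex of the two partners; unless something else is named they are given in electronic energy, in the gas phase, at B3LYP-D3(BJ)/def2-SVP. On bonds, bond orders are Wiberg bond orders in the IAO basis.

Where do the atoms stand at the reactant end of the path? The thing to look at is the distance between the two carbons against the distance from H9 to C8: 1% into the stretch of the path in which the bonds change, the electronic energy at B3LYP-D3(BJ)/def2-SVP in the gas phase stands at 5.4 kcal/mol above the complex of the two partners; C8-H9 is 2.42 Å long (bond order 0.00), C4-C9 is 2.37 Å long (0.18), C9-H9 is 1.11 Å long (0.90).

What is left to do at the other end? Here the hydrogen and its two carbon neighbours deserve the attention: 99% into that stretch the energy stands at 4.8 kcal/mol; C8-H9 is 1.14 Å long (bond order 0.85), C4-C9 is 1.54 Å long (0.91), C9-H9 is 1.87 Å long (0.06).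

Which bond moves when between these two ends? For the carbon-carbon bond, C4-C9 reaches half of its change at 32% of the stretch of the path in which the bonds change. For the hydrogen's new bond, C8-H9 reaches half of its change at 79% of that stretch. On the sequence: the blind forecast that C4-C9 would change before C8-H9 along the path holds: along the path C8-H9 lags behind C4-C9. Is there a break between the two events? The forecast that the path would run in two stages does not hold: along the path the bonds change in one stage.

Where on this stretch is the top? In the calculation, the transition state lies at 74% of the stretch of the path in which the bonds change. As to its character, the blind forecast that the transition state would be central holds: judged by how far the bond changes have come, the transition state is central.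

How high is that top? The path's own level yields a barrier of 28.9 kcal/mol in electronic energy above the complex of the two partners at B3LYP-D3(BJ)/def2-SVP in the gas phase. A second functional on the same geometries returns a barrier of 29.5 kcal/mol in electronic energy above the complex of the two partners at ωB97M-V/def2-TZVP//B3LYP-D3(BJ)/def2-SVP in the gas phase. Regarding the height, the blind forecast of 38.0 kcal/mol for the barrier in electronic energy above the complex of the two partners at B3LYP-D3(BJ)/def2-SVP in the gas phase lies 9.1 kcal/mol over the calculated value.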